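The first thought on seeing these structures would be to ask which end of one molecule should meet which end of the other. As drawn, the reaction is `O=C1CC[N+:7](=[CH2:4])[N-:8]1.CC[C:5](C)=[CH2:3]>>CC[C@:5]1(C)[N:8]2C(=O)CC[N:7]2[CH2:4][CH2:3]1`. As drawn, from left to right, this step is a 1,3-dipolar cycloaddition of an azomethine imine to an alkene. Partner A is `[CH2:4]=[N+:7]1CCC(=O)[N-:8]1`, which bears C4, N7 and N8, and partner B is `[CH2:3]=[C:5](C)CC`, which bears C3 and C5. Two bonds form, C4-C3 and N8-C5. C3 is a bare methylene end, C5 carries a methyl and an ethyl group, and N8 stands next to the carbonyl carbon of its ring.

Which of the two new bonds should be the shorter at the saddle point? The forecaster reasoned that C4 was the electrophilic end of the dipole and that N8 was its nucleophilic end. It reasoned that C3 was the natural partner of C4, so C4-C3 should be the shorter and more advanced bond. The forecaster argued that N8-C5 joined a delocalized nitrogen to a carbon becoming quaternary, and that this bond would lag. A length for each bond was guessed on this reasoning.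

How high should the barrier be? The forecaster thought that this kind of dipole was fairly reactive and that the alkyl groups on C5 would help the C4-C3 interaction. It reasoned that the new quaternary centre and the plain alkyl alkene would count against that. What should the transition state look like? The forecaster judged that both forming bonds would still be long and that both partners would be only moderately distorted, so the transition state should be early.

Is there one barrier to cross, or several? The path has a single stage, with a saddle point that has a single imaginary frequency of 354i cm-1. That saddle point is the endo transition state.

Take the bond at C4 and C3. The optimised structure has a C4-C3 distance of 2.12 Å at the transition state, and the forecast of 2.15 Å for C4-C3 came out 0.03 Å too long, which counts as a hit. The remaining new bond comes next, with an N8-C5 distance of 2.41 Å, and the forecast of 2.55 Å for N8-C5 came out 0.14 Å too long, which counts as a hit.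

A length by itself leaves open how much of each bond exists. What has to be known is its bond order. Charges are IAO charges and bond orders are Wiberg bond orders in the IAO basis, at B3LYP-D3(BJ)/def2-SVP. The computed saddle point carries a bond order of 0.42 for C4-C3 at the transition state and a bond order of 0.22 for N8-C5. The two bonds drawn double in the reactants stand at a bond order of 1.36 for C4-N7 and a bond order of 1.50 for C3-C5. C4-C3 stands at 42% of its change in bond order, and N8-C5 stands at 23% of its change in bond order. The two forming bonds have made 33% of their change in bond order on average. The blind forecast that the transition state would be early holds: the saddle point is early.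

How much charge has crossed between the partners by then? Partner B has given up 0.07 e of charge at the transition state, and partner A has taken up 0.07 e of charge at the transition state. Which pair of frontier orbitals stands closer? The gap from the HOMO of partner A to the LUMO of partner B at B3LYP-D3(BJ)/def2-SVP, 6.7 eV, is larger than the gap from the HOMO of partner B to the LUMO of partner A at B3LYP-D3(BJ)/def2-SVP, 5.0 eV.

The remaining questions need energies. Unless something else is named, barriers are counted from the separated molecules and given in electronic energy, in the gas phase, at ωB97M-V/def2-TZVP//B3LYP-D3(BJ)/def2-SVP. For the step as a whole, the calculation has a reaction energy of -47.0 kcal/mol at ωB97M-V/def2-TZVP//B3LYP-D3(BJ)/def2-SVP in the gas phase, in electronic energy, between the separate, relaxed molecules of the two sides. What does reaching the saddle-point shape cost each molecule? Partner A asks for 13.8 kcal/mol of electronic energy to distort partner A into its transition-state shape at B3LYP-D3(BJ)/def2-SVP in the gas phase. Partner B asks for 9.2 kcal/mol of electronic energy to distort partner B into its transition-state shape at B3LYP-D3(BJ)/def2-SVP in the gas phase. Opposite these costs stands an electronic interaction energy of -20.1 kcal/mol between the two distorted partners at the transition state at B3LYP-D3(BJ)/def2-SVP in the gas phase.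

How high, then, is the barrier? One set of structures, the saddle point and the minima on both sides as optimised at B3LYP-D3(BJ)/def2-SVP, gives a barrier in electronic energy above the separated molecules in the gas phase of 3.0 kcal/mol at B3LYP-D3(BJ)/def2-SVP, 6.9 kcal/mol at M06-2X/6-311+G(d,p), 5.0 kcal/mol at M06-2X/6-31G(d), 7.3 kcal/mol at ωB97X-D/6-311+G(d,p) and 8.8 kcal/mol at ωB97M-V/def2-TZVP. The blind forecast of 18.0 kcal/mol for the barrier in electronic energy above the separated molecules at ωB97M-V/def2-TZVP//B3LYP-D3(BJ)/def2-SVP in the gas phase came out 9.2 kcal/mol too high.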